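`CC(=O)[CH:5]=[N+:8]=[N-:9].c1cc([C:3]#[CH:7])co1`

We begin with the ring of five atoms in which the bonds change, C5, N8, N9, C7 and C3, and we put the whole step on the board: `CC(=O)[CH:5]=[N+:8]=[N-:9].c1cc([C:3]#[CH:7])co1>>CC(=O)[C@@H:5]1[N:8]=[N:9][CH:7]=[C:3]1c1ccoc1`. The step drawn here, read from left to right, is a 1,3-dipolar cycloaddition of a diazo compound to an alkyne. Let us read the drawing atom by atom. On the left, C5 carries a hydrogen and the acetyl group and is joined to N8, and N8 to the terminal N9. In the alkyne, C7 carries a hydrogen and C3 carries the furan ring. Two bonds form, C5-C3 and N9-C7, so C5 ends up joined to the carbon with the furan ring, and N9 to the carbon with the hydrogen. C5-N8 drops to a single bond. C3-C7 drops to a double bond. The new ring holds C5 as its one saturated carbon, with the acetyl group still on it. At the saddle point between these two ends, the acetyl carbonyl group is s-trans to the reacting C5-N8 double bond.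

How high does that saddle point stand above the two molecules we start from? Is that height one number, or does it depend on the kind of energy we count, on the level of theory and on the medium?

Before we write any height on the board, we fix the convention: what follows is electronic energy at ωB97M-V/def2-TZVP on geometries from B3LYP-D3(BJ)/def2-SVP in the gas phase, with each barrier counted from the separated molecules, wherever nothing else is named. The calculation finds a barrier of 19.9 kcal/mol above the separated molecules, in electronic energy at ωB97M-V/def2-TZVP//B3LYP-D3(BJ)/def2-SVP in the gas phase.

Now we keep the same saddle point and change only what we count. The entry for zero-point energy carries a barrier of 21.0 kcal/mol above the separated molecules, in electronic energy with zero-point energy at ωB97M-V/def2-TZVP//B3LYP-D3(BJ)/def2-SVP in the gas phase. Enthalpy brings a barrier of 20.5 kcal/mol above the separated molecules, in enthalpy at ωB97M-V/def2-TZVP//B3LYP-D3(BJ)/def2-SVP in the gas phase. The free energy of activation is the free-energy difference between the saddle point and the separated molecules, the quantity on which a rate constant is built. The harmonic treatment brings a barrier of 33.7 kcal/mol above the separated molecules, in free energy (harmonic, 1 atm) at ωB97M-V/def2-TZVP//B3LYP-D3(BJ)/def2-SVP in the gas phase. With the low modes treated differently, we write a barrier of 34.4 kcal/mol above the separated molecules, in free energy (low modes after Grimme, 1 atm) at ωB97M-V/def2-TZVP//B3LYP-D3(BJ)/def2-SVP in the gas phase. Changing the standard state, we write a barrier of 31.8 kcal/mol above the separated molecules, in free energy (harmonic, 1 M) at ωB97M-V/def2-TZVP//B3LYP-D3(BJ)/def2-SVP in the gas phase for the harmonic treatment and a barrier of 32.5 kcal/mol above the separated molecules, in free energy (low modes after Grimme, 1 M) at ωB97M-V/def2-TZVP//B3LYP-D3(BJ)/def2-SVP in the gas phase for the other.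

What happens when the geometries stay and the level changes? With the saddle point and the minima on both sides kept as optimised at B3LYP-D3(BJ)/def2-SVP, the barrier in electronic energy above the separated molecules in the gas phase comes to 15.3 kcal/mol at B3LYP-D3(BJ)/def2-SVP, 19.6 kcal/mol at M06-2X/6-311+G(d,p), 17.4 kcal/mol at M06-2X/6-31G(d), 17.8 kcal/mol at PBE0-D3(BJ)/def2-TZVP and 19.9 kcal/mol at ωB97M-V/def2-TZVP. Now we set each against the geometry's own level. In electronic energy in the gas phase, the change from B3LYP-D3(BJ)/def2-SVP to M06-2X/6-31G(d)//B3LYP-D3(BJ)/def2-SVP raises the barrier, counted from the separated molecules, by 2.1 kcal/mol. Likewise, in electronic energy in the gas phase, the change from B3LYP-D3(BJ)/def2-SVP to M06-2X/6-311+G(d,p)//B3LYP-D3(BJ)/def2-SVP raises the barrier, counted from the separated molecules, by 4.3 kcal/mol. Again, in electronic energy in the gas phase, the change from B3LYP-D3(BJ)/def2-SVP to PBE0-D3(BJ)/def2-TZVP//B3LYP-D3(BJ)/def2-SVP raises the barrier, counted from the separated molecules, by 2.5 kcal/mol.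

Last comes the medium. At B3LYP-D3(BJ)/def2-SVP, in electronic energy, a conductor-like polarizable continuum model of acetonitrile in place of the gas phase raises the barrier, counted from the separated molecules, by 3.3 kcal/mol, and at B3LYP-D3(BJ)/def2-SVP, in electronic energy, the SMD (solvation model based on density) continuum model of acetonitrile in place of the gas phase raises the barrier, counted from the separated molecules, by 2.7 kcal/mol. With the other solvent, at B3LYP-D3(BJ)/def2-SVP, in electronic energy, a conductor-like polarizable continuum model of toluene in place of the gas phase raises the barrier, counted from the separated molecules, by 1.8 kcal/mol, and at B3LYP-D3(BJ)/def2-SVP, in electronic energy, the SMD (solvation model based on density) continuum model of toluene in place of the gas phase raises the barrier, counted from the separated molecules, by 1.6 kcal/mol.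

Where does the step lead? The step has a reaction energy that comes to -41.0 kcal/mol between the minima at the two ends of the path, in electronic energy at B3LYP-D3(BJ)/def2-SVP in the gas phase. The path shows a reaction energy that comes to -44.2 kcal/mol between the minima at the two ends of the path, in electronic energy at ωB97M-V/def2-TZVP//B3LYP-D3(BJ)/def2-SVP in the gas phase.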